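The cyclopentyl member is drawn as `F[C:5]1(CC2CCCC2)[N:1]=[N:3]1>>F[C:5]CC1CCCC1.[N:1]#[N:3]`, and the dimethylcarbamoyl member as `CN(C)C(=O)C[C:5]1([F:8])[N:1]=[N:3]1>>CN(C)C(=O)C[C:5][F:8].[N:1]#[N:3]`. The two reactions shown share their class: either one, taken from left to right as drawn, is a loss of dinitrogen from a diazirine to a carbene.

The single change between the two structures is the group on the methylene carbon attached to C5: the cyclopentyl member has a cyclopentyl ring there, joined through a ring carbon, and the dimethylcarbamoyl member has a dimethylcarbamoyl group, joined through its carbonyl carbon. The left-hand side of each reaction holds one molecule, a diazirine. Its three-membered ring consists of C5, N1 and N3, with a double bond between N1 and N3, and C5 also bears a fluorine atom and the methylene carbon. The right-hand side holds two molecules: dinitrogen, made up of N1 and N3, and a carbene, in which C5 is bonded to the fluorine atom and the methylene carbon alone. The bonds C5-N1 and C5-N3 break, and the ring is gone. N1-N3 is drawn as a triple bond on the right-hand side. The changed group stands on neither C5 nor a nitrogen atom. On each side, it sits one carbon away from C5, with the methylene carbon between the two, and it belongs to the carbene on the right-hand side.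

Neither the kind of energy nor the level changes: each number is an electronic reaction energy at B3LYP-D3(BJ)/def2-SVP; reactants and products keep their gas-phase structures, and the solvent model is applied to these in a single-point calculation; for both members the reaction energy is taken between the separate, relaxed molecules of the two sides, right-hand side less left-hand side; two reaction energies within 1.0 kcal/mol of each other are too close to call; otherwise the more negative one is named as the lower. In the gas phase, 14.3 kcal/mol is computed as the reaction energy of the cyclopentyl member, 13.1 kcal/mol as that of the dimethylcarbamoyl member, so that the dimethylcarbamoyl member lies 1.2 kcal/mol lower. For the reaction energy in a conductor-like polarizable continuum model of acetonitrile the calculation returns 12.7 kcal/mol for the cyclopentyl member and 11.7 kcal/mol for the dimethylcarbamoyl member: too close to call, the difference being 1.0 kcal/mol. Run the dimethylcarbamoyl member's reaction forwards and the cyclopentyl member's backwards, on paper: the energy of that exchange is the dimethylcarbamoyl member's reaction energy less the cyclopentyl member's. The step from the gas phase to the conductor-like model of acetonitrile changes the reaction energy of the cyclopentyl member by -1.6 kcal/mol and that of the dimethylcarbamoyl member by -1.4 kcal/mol; the difference was -1.2 kcal/mol and becomes -1.0 kcal/mol: a change of 0.2 kcal/mol. In this class, where 75 pairs of 57 reactions are counted, one reaction energy shifts by 1.6 kcal/mol and a pair's difference by 0.3 kcal/mol (median sizes); in eight pairs out of ten the difference changes by 0.5 kcal/mol at most; of 55 pairs with a lower member in the gas phase, that member is still the lower in the conductor-like model of acetonitrile in 53, the other one in none, and the call is too close in 2; the pairs counted for the class include this pair. For one more pair from the class, take the difference in the conductor-like model of acetonitrile to be its value in the gas phase: within 0.5 kcal/mol of that value eight times out of ten; the ranking is kept in 53 of 55 ranked pairs; a difference changes by 0.3 kcal/mol in the median, a reaction energy on its own shifts by 1.6 kcal/mol: at least twice as much; agreement between the two settings is counted; the accuracy of the continuum model is a separate matter. This pair's own difference changes by 0.2 kcal/mol between the two settings, within the rule's 0.5 kcal/mol; the dimethylcarbamoyl member lies lower in the gas phase, while in the conductor-like model of acetonitrile no lower member can be named.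

How often such an estimate holds was counted on some computed cases of the class; for further cases it may hold less often.

B3LYP-D3(BJ)/def2-SVP puts the gas-phase reaction energies too high: on the same geometries ωB97M-V/def2-TZVP gives +7.9 kcal/mol for the cyclopentyl member and +6.9 kcal/mol for the dimethylcarbamoyl member.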